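Three bonds are at stake in `COC[C:4]#[CH:1].C[S:8][OH:2]>>COC/[CH:4]=[CH:1]/[S@@:8](C)=[O:2]`: C4-H2 and C1-S8 form, and O2-H2 breaks. The drawing deserves a careful reading. On the left, S8 carries a methyl group and O2, and H2 is bonded to O2. C1 is the alkyne end that bears a hydrogen, and C4 carries the methoxymethyl chain. On the right, S8 is bonded to C1, the former H2 is bonded to C4, and O2 stays bonded to S8. C4-C1 is drawn triple on the left and double on the right, and O2-S8 goes from single to double. As drawn, from left to right, this step is a syn addition of a sulfenic acid to an alkyne over five centres, giving the vinyl sulfoxide.

What has to be known before any number can be trusted? A sceptic asks where the structures come from. The saddle point and the minima on both sides were optimised at B3LYP-D3(BJ)/def2-SVP in the gas phase, and every other level named below is a single point on those structures. Three questions are open. How high is the barrier at the level of the optimisation? What is the reaction energy? How large is the shift when the level changes?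

Energies are given in electronic energy at B3LYP-D3(BJ)/def2-SVP in the gas phase and a barrier is counted from the separated molecules, unless something else is named. For the saddle point, the calculation finds a barrier of 7.3 kcal/mol above the separated molecules, in electronic energy at B3LYP-D3(BJ)/def2-SVP in the gas phase. The step as a whole comes with a reaction energy that comes to -28.1 kcal/mol between the separate, relaxed molecules of the two sides, in electronic energy at B3LYP-D3(BJ)/def2-SVP in the gas phase.

Can a barrier from one level stand alone? A second level has to be heard, so take PBE0-D3(BJ)/def2-SVP. The saddle point now carries a barrier of 4.4 kcal/mol above the separated molecules, in electronic energy at PBE0-D3(BJ)/def2-SVP//B3LYP-D3(BJ)/def2-SVP in the gas phase. For the two sides there is a reaction energy that comes to -32.9 kcal/mol between the separate, relaxed molecules of the two sides, in electronic energy at PBE0-D3(BJ)/def2-SVP//B3LYP-D3(BJ)/def2-SVP in the gas phase. What is the size of the shift? In electronic energy in the gas phase, the change from B3LYP-D3(BJ)/def2-SVP to PBE0-D3(BJ)/def2-SVP//B3LYP-D3(BJ)/def2-SVP lowers the barrier, counted from the separated molecules, by 2.9 kcal/mol.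

And a third level? The next name is ωB97X-D/def2-SVP. Here the saddle point carries a barrier of 11.8 kcal/mol above the separated molecules, in electronic energy at ωB97X-D/def2-SVP//B3LYP-D3(BJ)/def2-SVP in the gas phase. The two sides come with a reaction energy that comes to -27.2 kcal/mol between the separate, relaxed molecules of the two sides, in electronic energy at ωB97X-D/def2-SVP//B3LYP-D3(BJ)/def2-SVP in the gas phase. Which way does this shift go, and how large is it? In electronic energy in the gas phase, the change from B3LYP-D3(BJ)/def2-SVP to ωB97X-D/def2-SVP//B3LYP-D3(BJ)/def2-SVP raises the barrier, counted from the separated molecules, by 4.5 kcal/mol.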